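Bonds to make and break, by atom label, read off this drawing: `[CH:5]#[N+:7][S-:4].C1C[C:3](=[O:6])C1>>C1C[C:3]2(C1)[CH:5]=[N:7][S:4][O:6]2`. The step drawn here, read from left to right, is a 1,3-dipolar cycloaddition of a nitrile sulfide to a carbonyl group. This way round is one of two ways in which these two partners could add; calculation alone does not settle which way such partners take in an experiment. C5-C3 forms and S4-O6 forms. C5-N7 is a triple bond on the left and a double bond on the right. C3-O6 drops to a single bond. On the left stands `[CH:5]#[N+:7][S-:4]`, the nitrile sulfide, a chain of three heavy atoms: C5 carries one hydrogen, N7 a formal positive charge, S4 a formal negative charge. Its partner `[O:6]=[C:3]1CCC1` is cyclobutanone, a four-membered ring with C3 as the carbonyl carbon, O6 as its oxygen and two ring methylene groups beside C3. On the right stands one molecule, `[CH:5]1=[N:7][S:4][O:6][C:3]12CCC2`, with no formal charges. Its new five-membered ring runs C3, C5, N7, S4, O6. C3 is the spiro atom, shared with the four-membered ring, and its four neighbours are C5, O6 and the two methylene carbons.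

Each reaction energy is taken between the separate, relaxed molecules of the two sides; electronic energies in the gas phase are used throughout; one set of geometries, optimised at B3LYP-D3(BJ)/def2-SVP, serves both levels. For this step the calculation gives a reaction energy of -9.4 kcal/mol at B3LYP/def2-SVP and of -15.1 kcal/mol at B3LYP-D3(BJ)/def2-SVP; the shift is -5.7 kcal/mol. Over 63 counted steps of this class, shifts run from -9.4 kcal/mol to -5.6 kcal/mol in eight cases of ten, with a median of -7.3 kcal/mol; not among those counted, this step lies inside that span. As to a further step of the class, take 7.3 kcal/mol off the value at B3LYP/def2-SVP, and the result estimates that step's reaction energy at B3LYP-D3(BJ)/def2-SVP, allowing 2.1 kcal/mol, as far as that span reaches from the median; it is the shift's spread that the margin measures: how near either level comes to the true value is another matter. For this step the rule yields -9.4 kcal/mol less 7.3 kcal/mol, that is -16.7 kcal/mol, where B3LYP-D3(BJ)/def2-SVP gives -15.1 kcal/mol, 1.6 kcal/mol away, inside the margin. On the same geometries the more reliable ωB97M-V/def2-TZVP gives this step a reaction energy of -25.1 kcal/mol.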